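I begin where the forecaster began. The forecaster pictured a four-membered ring in which a hydrogen would hop between two carbons pinned close by the nitrogen between them. The forecaster reasoned that the angle at this hydrogen would be bent, and that the barrier should therefore be high. It reasoned that the amide bond would have to give up its partial double-bond character. The alkynyl group, in the forecaster's view, would help the developing imine carbon only slightly. The forecaster thought that the carbonyl oxygen could take up some negative charge, and it reasoned that this would not offset the cost of the cleavage. The forecaster judged the products to be the poorer side in energy, so it expected a late transition state. It expected the bond from carbon to the migrating hydrogen to be clearly stretched there. It expected the amide bond to be substantially elongated as well.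

Now I read the structures myself. The reactant is `C#C[CH2:1][NH:8][CH:3]=O`. C1 carries H1 and the alkynyl group, and it is bonded to N8. N8 is bonded to the formyl carbon C3. The products are `[H]/[N:8]=[CH:1]/C#C` and `O=[CH2:3]`. I commit to the bookkeeping. C1-H1 breaks. C3-N8 breaks. C3-H1 forms. Between N8 and C1 the drawing shows a single bond in the reactant and a double bond in the imine. The four reacting atoms C1, H1, C3 and N8 make the ring.

The data set of Grambow, Pattanaik and Green gives the saddle point and the energies at ωB97X-D3/def2-TZVP: electronic energies with zero-point energy in the gas phase, each side as the set optimised it, the molecules of a side together as one complex. Ours, at B3LYP-D3(BJ)/def2-SVP on the set's geometries, are the bond orders (Wiberg, IAO basis), the IAO charges and any energy named at that level. The set checked that the motion of the imaginary mode fits the bonds that change, and it reports no path followed down from the saddle point.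

I take the reactant picture as my reference for lengths. There the calculation gives C1-H1 at 1.09 Å in the reactant and C3-N8 at 1.35 Å. Next I set the saddle point beside it. The calculation gives 1.27 Å for C3-H1 and 1.61 Å for C1-H1 and 1.72 Å for C3-N8 at the transition state. On where the hydrogen sits between its two carbons: C1-H1 at the transition state, 1.61 Å, is longer than C3-H1, 1.27 Å.

Lengths are one measure. Bond orders are the other. On the two breaking bonds: the bond order of C1-H1 at the transition state, 0.23, is smaller than that of C3-N8, 0.59. The forming bond appears as C3-H1 with a bond order of 0.58 at the transition state. The bond that becomes the imine double bond appears as N8-C1 with a bond order of 1.27. As one figure for the ring: on average the three forming and breaking bonds stand at 64% of their change in bond order. The calculation also gives a synchronicity of 0.92 at the transition state.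

What about the hydrogen itself? The calculation puts a charge of 0.17 e on H1 in the reactant and a charge of 0.07 e on H1 at the transition state. The mode at the saddle point has a single imaginary frequency of 1180i cm-1.

Now the energies. How high is the climb? The calculation gives a barrier of 89.5 kcal/mol above the reactant. For the two sides set against each other it gives a 37.1 kcal/mol reaction energy. For the way back it gives a reverse barrier of 52.4 kcal/mol above the products' complex.

I go through the items one at a time. On the position of the saddle point: the blind forecast that the transition state would be late holds: this is a late transition state. On the carbon-hydrogen bond that breaks: the blind forecast of 1.35 Å for C1-H1 at the transition state is 0.26 Å shorter than the calculated value. On the amide bond: the forecast of 1.85 Å for C3-N8 is 0.13 Å longer than the calculated value and counts as a hit. On the height: the blind forecast of 68.0 kcal/mol for the barrier lies 21.5 kcal/mol under the calculated value.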